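`C[O:5][CH2:7][CH:8](N)[NH:9]C`

A methoxy group on C7 and two nitrogen groups on the neighbouring C8 stand at the reacting atoms of `C[O:5][CH2:7][CH:8](N)[NH:9]C>>C[O:5][CH:8](N)[CH2:7][NH:9]C`. A class here gathers steps in which the same bonds change; in this step a carbon-nitrogen bond forms, a carbon-oxygen bond forms, a carbon-nitrogen bond breaks and a carbon-oxygen bond breaks; its fellow members are steps that start from one molecule, from two public data sets, recomputed here. The sorting looks at the changing bonds and at which of them share an atom, at nothing beyond in the molecule; the members hold up to 9 non-hydrogen atoms. The reactant is an open chain in which a methyl group on O5 leads through the methylene carbon C7 to the methine carbon C8. C8 carries one hydrogen, a primary amino group and N9, and N9 in turn carries one hydrogen and a methyl group. The step exchanges O5 and N9 between these two carbons. On the side of the bonds lost, C7-O5 breaks and C8-N9 breaks. On the side of the new bonds, C7-N9 forms and C8-O5 forms. These four bonds join only four atoms, O5, C7, C8 and N9, and at the saddle point those reacting atoms form a ring of four atoms. New in the product, `C[NH:9][CH2:7][CH:8](N)[O:5]C`, are the two bonds to the exchanged atoms: C8 now bears O5 beside the primary amino group and one hydrogen, and C7 bears N9 beside two hydrogens, with one nitrogen on each carbon of the chain. The two barriers are taken from the minimum at the reactant end of the path; one level serves throughout, B3LYP-D3(BJ)/def2-SVP, for geometries and harmonic frequencies too; free energies are for an ideal gas at 1 atm, 298.15 K; in this class one molecule passes through the saddle point. Zero-point energy, thermal enthalpy and entropy all change on the way up; the first two changes, and minus the temperature times the third, make the electronic barrier a free energy of activation. This step's barrier goes from 79.1 kcal/mol in electronic energy to 73.6 kcal/mol in free energy: by -5.5 kcal/mol. By itself the entropy term is -1.3 kcal/mol: on one molecule's way to the saddle point, translation and nearly all rotation stay as they were. The class is counted over 104 steps: their median correction is -4.1 kcal/mol, and four in five of them fall between -5.5 kcal/mol and -2.4 kcal/mol; the step told here lies at the lower end of that range. To estimate a further step of this class, take 4.1 kcal/mol off its electronic barrier and expect to be within 1.7 kcal/mol, as for at least four in five counted steps. Here: 75.0 kcal/mol with the median correction, 73.6 kcal/mol by the calculation: 1.4 kcal/mol apart, inside the margin.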